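Notes to self, ester elimination, walked from the reactant end. Start with the molecule as drawn, every bond still in place: `CC(=O)O[CH2:4][CH2:6][O:7][CH:3]=[O:8]`. It is a two-carbon chain, C4 and C6, with an oxygen substituent on each carbon. C4 carries the acetate group and the hydrogen H4. C6 carries O7, and O7 belongs to the formate group, where C3 sits between O7 and the carbonyl oxygen O8.

The products are `[CH2:6]=[CH:4]OC(C)=O` and `[O:7]=[CH:3][OH:8]`. Reading the two sides against each other gives the bookkeeping. H4-C4 breaks. C6-O7 breaks. H4-O8 forms. C4-C6 rises to a double bond. Inside the formate group the two oxygens swap roles: O7-C3 rises to a double bond and C3-O8 drops to a single bond. Counting round H4, C4, C6, O7, C3, O8 gives the ring of six atoms at the transition state. The acetate group takes no part in any of this; it just rides along on C4.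

Questions to carry along the path. Where in the stretch of bond change does the transition state lie? How far have the two breaking bonds come when it is reached? How high is the top? Does the path have any separate stages?

Conventions, so I do not trip over them later: the level is B3LYP-D3(BJ)/def2-SVP in the gas phase and the energies are given in electronic energy, unless something else is named; a barrier is counted from the minimum at the reactant end of the path. Also, the bond orders are of Wiberg's kind, in the IAO basis.

Now the walk. At the start of the stretch the things to look at are the gap between H4 and O8 and the length of the bond that holds the formate group on C6. There, 2% into the stretch of the path in which the bonds change, the electronic energy at B3LYP-D3(BJ)/def2-SVP in the gas phase stands at 16.1 kcal/mol above the minimum at the reactant end of the path; H4-O8 is 1.86 Å long (bond order 0.04), H4-C4 is 1.09 Å long (0.88), C6-O7 is 1.60 Å long (0.85).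

Next thing to watch is the same three contacts further on, with an eye on what H4 is doing between its two partners, C4 and O8. In the optimised path, 49% into that stretch the energy stands at 47.4 kcal/mol; H4-O8 is 1.47 Å long (bond order 0.19), H4-C4 is 1.16 Å long (0.66), C6-O7 is 1.95 Å long (0.56).

So where is the top relative to that point? According to the calculation, the transition state comes at 58% of the stretch of the path in which the bonds change. As a description of its character, judged by how far the bond changes have come, the transition state is central.

Then the question about the two breaking bonds. Each bond has its own midpoint on the path: C6-O7 reaches half of its change at 54% of the stretch of the path in which the bonds change, and H4-C4 reaches half of its change at 57% of that stretch. For the new bond to oxygen, H4-O8 reaches half of its change at 59% of that stretch. At the top itself, C6-O7 and H4-C4 are about equally far along at the transition state.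

On the matter of stages, the path has a single stage.

Last question, the height. The path's own top amounts to a 50.8 kcal/mol barrier in electronic energy above the minimum at the reactant end of the path at B3LYP-D3(BJ)/def2-SVP in the gas phase. Single points on the same geometries yield a 55.6 kcal/mol barrier in electronic energy above the minimum at the reactant end of the path at ωB97M-V/def2-TZVP//B3LYP-D3(BJ)/def2-SVP in the gas phase.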